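The reactant is an aziridine, a three-membered ring of two carbons and one nitrogen, whose substituted ring carbon carries a methylene group that ends in an aldehyde. The product is an open-chain formamide whose nitrogen carries an allyl group. The whole change reads `O=[CH:1][CH2:2][C@H:5]1C[NH:6]1>>O=[CH:1][NH:6]C[CH:5]=[CH2:2]`. As drawn, C1-N6 forms, C1-C2 and C5-N6 break, and C2-C5 rises to a double bond.

The Wiberg bond orders (IAO basis, at B3LYP-D3(BJ)/def2-SVP) of the bonds that change, each at the reactant end of the path, at the transition state and at the product end: C1-N6 0.01, 0.76, 1.22; C1-C2 0.98, 0.60, 0.00; C5-N6 0.98, 0.53, 0.02; C2-C5 0.99, 1.23, 1.98.

C1 is the aldehyde carbon and N6 the ring nitrogen, while C2 is the methylene carbon that joins the aldehyde group to the ring; for these bonds the calculation finds that at the transition state C1-N6, which forms, has gone through 62% of its change in bond order, the most among the bonds that form or break, and C1-C2, which breaks, through 39%, the least. C5 is the substituted carbon of the aziridine ring, bonded to N6 within that ring and to the methylene group outside it. The transition state has a single imaginary frequency of 658i cm-1; of the stretching of the three forming and breaking bonds in that mode C5-N6 makes up the largest share, 47%.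

The IAO charges on the labelled atoms, at B3LYP-D3(BJ)/def2-SVP, in e, again at the reactant end of the path, the transition state and the product end: C1 0.28, 0.28, 0.31; C2 -0.30, -0.37, -0.28; C5 -0.02, 0.01, -0.13; N6 -0.43, -0.31, -0.33.

N6 bears one hydrogen on both sides of the drawing, as the ring amine of the reactant and as the amide nitrogen of the product, and on the way to the transition state N6 has become more positive by 0.12 e: the largest such shift among the labelled atoms. Reactant end of the path, transition state, product end: in that order, the sum of the Wiberg orders of the changing bonds that end at one atom: N6 (C1-N6 and C5-N6): 0.99, 1.29, 1.24, the transition state's neither the lowest nor the highest of the three by as much as 0.10.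

The reacting atoms C1, C2, C5 and N6 form a ring of four atoms at the transition state, and for the passage through it the computed path has a 50.1 kcal/mol barrier in electronic energy above the minimum at the reactant end of the path at ωB97M-V/def2-TZVP//B3LYP-D3(BJ)/def2-SVP in the gas phase.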